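`N#C[C:3]#[N+:2][O-:5].N#C/[CH:8]=[CH:7]/C(F)(F)F`

Let us read the board from the groups inwards. In the first molecule the reacting atoms form a chain of three, C3, N2 and O5. C3 carries a cyano group, N2 bears the formal positive charge and O5 the formal negative charge. The second molecule has one group at each end of its double bond: C8 carries a cyano group, C7 a trifluoromethyl group, and each of these two carbons also keeps one hydrogen. So cyano groups stand on C3 and on C8, and the three fluorines sit on the carbon next to C7.

Written out, the reaction is `N#C[C:3]#[N+:2][O-:5].N#C/[CH:8]=[CH:7]/C(F)(F)F>>N#C[C:3]1=[N:2][O:5][C@@H:8](C#N)[C@@H:7]1C(F)(F)F`.

As drawn, from left to right, this step is a 1,3-dipolar cycloaddition of a nitrile oxide to an alkene.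

Two bonds form, C3-C7 and O5-C8, and with them a ring closes that runs through C3, N2, O5, C8 and C7. C7-C8 drops to a single bond. C3-N2 is drawn triple on the left and double on the right, and N2-O5 is drawn single on both sides. In the product C8 holds both O5 and its cyano group, and C7 holds both C3 and the trifluoromethyl group. What the drawing leaves open are the energies and the distances along the way.

We fix our terms: what follows is electronic energy at B3LYP-D3(BJ)/def2-SVP in the gas phase wherever nothing else is named, with each barrier counted from the complex of the two partners. For the bonds, by bond order is meant the Wiberg bond order in the IAO basis, by charge the IAO charge.

Now we walk the path from the reactant end. What are the distances from C3 to C7 and from O5 to C8, and how high is the energy, at a point on the climb? 26% into the stretch of the path in which the bonds change, the electronic energy at B3LYP-D3(BJ)/def2-SVP in the gas phase stands at 14.6 kcal/mol above the complex of the two partners; C3-C7 is 2.26 Å long (bond order 0.23), O5-C8 is 2.38 Å long (0.16).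

Where does the transition state lie? The transition state lies at 33% of the stretch of the path in which the bonds change. Judged by how far the bond changes have come, the transition state is early.

How high is it? The climb comes out as a barrier in electronic energy above the complex of the two partners at B3LYP-D3(BJ)/def2-SVP in the gas phase that comes to 15.0 kcal/mol. Right beside it stands a barrier in electronic energy above the complex of the two partners at ωB97M-V/def2-TZVP//B3LYP-D3(BJ)/def2-SVP in the gas phase that comes to 17.3 kcal/mol.

The path runs in one stage.

Now the other side of the transition state: what have C3-C7 and O5-C8 become there? 73% into the stretch of the path in which the bonds change, the electronic energy at B3LYP-D3(BJ)/def2-SVP in the gas phase stands at 5.2 kcal/mol below the complex of the two partners; C3-C7 is 1.67 Å long (bond order 0.85), O5-C8 is 1.96 Å long (0.60). The point at 73% of that stretch is not the path's end: its energy stands 24.3 kcal/mol above the minimum at the product end of the path. For the step as drawn, the calculation gives a reaction energy in electronic energy between the minima at the two ends of the path at B3LYP-D3(BJ)/def2-SVP in the gas phase that comes to -29.5 kcal/mol. On the same geometries the more reliable ωB97M-V/def2-TZVP gives this step a reaction energy of -41.1 kcal/mol.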